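`N#CC[N:4]=[N+:9]=[N-:6].CO[C:1](C)=[CH2:2]`

Let us draw the ring on the board: C1, C2, N6, N9, N4 and back to C1. Those are the five reacting atoms, and every bond that changes lies on that loop. Three of the atoms come from the azide `N#CC[N:4]=[N+:9]=[N-:6]`, where N4 carries the cyanomethyl group, N9 is the central nitrogen with the formal positive charge, and N6 is the terminal nitrogen with the formal negative charge. The other two come from the alkene `CO[C:1](C)=[CH2:2]`, where C1 bears the methoxy group and a methyl group, and C2 is the plain methylene end.

Now the product, `CO[C@:1]1(C)[N:4](CC#N)[N:9]=[N:6][CH2:2]1`. Two bonds form. N4-C1 is a new bond that joins the substituted nitrogen to the substituted carbon. N6-C2 is a new bond that joins the terminal nitrogen to the methylene carbon. Inside the alkene, C1-C2 drops to a single bond. Inside the azide, N4-N9 drops to a single bond, and a double bond is left between N9 and N6. C1 ends up with four different neighbours, so it becomes a stereocentre.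

What is open, then? How long are the two new bonds at the reactant end of the path, and what does the energy stand at there? Do N4-C1 and N6-C2 change together or one after the other? Where on the path does the transition state lie? And how high is the barrier?

Before we write anything down we fix our conventions. For the energies, energies are given in electronic energy at B3LYP-D3(BJ)/def2-SVP in the gas phase, unless something else is named, and a barrier is counted from the complex of the two partners. For the bonds, by bond order is meant the Wiberg bond order in the IAO basis, by charge the IAO charge.

We begin at the reactant end and look at the two gaps across which the new bonds must close. In the calculation, 2% into the stretch of the path in which the bonds change, the electronic energy at B3LYP-D3(BJ)/def2-SVP in the gas phase stands at 12.6 kcal/mol above the complex of the two partners; N4-C1 is 2.62 Å long (bond order 0.04), N6-C2 is 2.54 Å long (0.07).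

Next we move on to the middle of the stretch and look at the same two contacts again, one beside the other. There, 51% into that stretch the energy stands at 17.0 kcal/mol; N4-C1 is 2.21 Å long (bond order 0.33), N6-C2 is 1.83 Å long (0.67).

The two ends of the ring can be read side by side at each of these places. For the question of sequence, the computed bond orders say that along the path N4-C1 lags behind N6-C2. We can pin each bond down on the path. N6-C2 reaches half of its change at 41% of the stretch of the path in which the bonds change. N4-C1 reaches half of its change at 65% of that stretch.

Where is the top of the hill among these marks? According to the computed path, the transition state lies at 36% of that stretch.

That leaves the height. The path's own top corresponds to a barrier of 19.9 kcal/mol in electronic energy above the complex of the two partners at B3LYP-D3(BJ)/def2-SVP in the gas phase. On the same geometries, the second method returns a barrier of 24.6 kcal/mol in electronic energy above the complex of the two partners at ωB97M-V/def2-TZVP//B3LYP-D3(BJ)/def2-SVP in the gas phase.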